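What does the step `C[N:3](O)[C:8](N)=O.N[CH:5]=[O:4]>>C[N:3](O)[CH:5](N)[O:4][C:8](N)=O` do to its bonds, how high is its barrier, and where does that barrier stand among the steps of its class? The bonds N3-C5 and C8-O4 have to form, N3-C8 breaks, and C5-O4 drops to a single bond. By its class are meant the steps of two public data sets, computed anew, that share its pattern of bonds formed, broken and changed in order between the same elements.

The urea `C[N:3](O)[C:8](N)=O` brings in N3 and C8. N3 is a nitrogen with three neighbours: a methyl group, a hydroxyl group and C8. C8 is a carbonyl carbon that also bears an amino group. Formamide, `N[CH:5]=[O:4]`, brings in C5 and O4. C5 bears a hydrogen and an amino group, and O4 is its carbonyl oxygen. Both molecules are drawn neutral, and neither holds a ring.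

The step joins these two molecules into one. N3 exchanges C8 for C5 as its carbon neighbour, and C8 takes O4 in its place. O4 stays on C5 throughout, so it ends with two single bonds. The four atoms N3, C5, O4 and C8 carry every change of bond, and at the saddle point these reacting atoms form a ring of four atoms. The methyl group, the hydroxyl group, both amino groups, the hydrogen on C5 and the carbonyl oxygen on C8 stay on the atoms that bear them as drawn.

In the product, `C[N:3](O)[CH:5](N)[O:4][C:8](N)=O`, C5 is a saturated carbon bearing a hydrogen, an amino group, N3 and O4, and O4 now bridges C5 and C8.

Geometries from B3LYP-D3(BJ)/def2-SVP; on them electronic energies in the gas phase, barriers from the separated molecules. The barrier of this step: 34.2 kcal/mol at M06-2X/def2-TZVP; 33.7 kcal/mol at ωB97M-V/def2-TZVP; the move, -0.5 kcal/mol. Eight of ten of the 121 steps of its class computed alike show a move between -2.4 kcal/mol and -0.1 kcal/mol, with a median of -1.0 kcal/mol: this step lies inside that span. The barrier at M06-2X/def2-TZVP with the class's median added came within 1.4 kcal/mol of the barrier at ωB97M-V/def2-TZVP in eight of ten or more of these steps: allow for as much on a next step of the class. This step's own sum, 33.2 kcal/mol, misses its barrier at ωB97M-V/def2-TZVP by 0.5 kcal/mol: within the allowance; taken as it is, the barrier at M06-2X/def2-TZVP misses that at ωB97M-V/def2-TZVP by 0.5 kcal/mol; this step is one of the 121 steps counted.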